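How high is the barrier of this step, and which number should I quote as the barrier?

Look first at what is drawn, `C[C:9](=[O:4])[N:7](c1ccc(F)cc1)[SiH3:3]>>C/[C:9]([O:4][SiH3:3])=[N:7]\c1ccc(F)cc1`. On the left, N7 carries a silyl group, Si3, and a para-fluorophenyl ring, and it is bonded to C9, which bears a methyl group and the doubly bonded O4. The step drawn here, read from left to right, is a 1,3-shift of a silyl group from nitrogen to oxygen. As drawn, Si3-O4 forms and Si3-N7 breaks, while N7-C9 rises to a double bond and C9-O4 drops to a single bond.

Before any calculation, what would one think? The forecaster expected silicon to tolerate bridging N7 and O4 at once, and it expected the partial loss of amide delocalization to work against the shift. The forecaster reasoned that trading the carbon-oxygen double bond for a carbon-nitrogen double bond should cost energy. It expected the stronger silicon-oxygen bond to tip the balance, with the imidate ending below the amide.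

Now for the figures, and one convention comes first: energies are given in electronic energy at ωB97M-V/def2-TZVP//B3LYP-D3(BJ)/def2-SVP in the gas phase, unless something else is named, and a barrier is counted from the reactant at its lowest located minimum. For this saddle point the calculation gives a 10.9 kcal/mol barrier in electronic energy above the reactant at its lowest located minimum at ωB97M-V/def2-TZVP//B3LYP-D3(BJ)/def2-SVP in the gas phase. The blind forecast of 25.0 kcal/mol for the barrier in electronic energy above the reactant at its lowest located minimum at ωB97M-V/def2-TZVP//B3LYP-D3(BJ)/def2-SVP in the gas phase lies 14.1 kcal/mol over the calculated value.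

One saddle point carries several barriers, one for each kind of energy. Next in line stands a 10.9 kcal/mol barrier in electronic energy with zero-point energy above the reactant at its lowest located minimum at ωB97M-V/def2-TZVP//B3LYP-D3(BJ)/def2-SVP in the gas phase. The enthalpy of activation is the enthalpy difference between the saddle point and the reactant, which brings zero-point and thermal terms into the electronic energy difference. Here the step has a 10.3 kcal/mol barrier in enthalpy above the reactant at its lowest located minimum at ωB97M-V/def2-TZVP//B3LYP-D3(BJ)/def2-SVP in the gas phase. The harmonic treatment brings an 11.8 kcal/mol barrier in free energy (harmonic, 1 atm) above the reactant at its lowest located minimum at ωB97M-V/def2-TZVP//B3LYP-D3(BJ)/def2-SVP in the gas phase. Handling the low modes after Grimme brings an 11.5 kcal/mol barrier in free energy (low modes after Grimme, 1 atm) above the reactant at its lowest located minimum at ωB97M-V/def2-TZVP//B3LYP-D3(BJ)/def2-SVP in the gas phase. The other standard state brings an 11.8 kcal/mol barrier in free energy (harmonic, 1 M) above the reactant at its lowest located minimum at ωB97M-V/def2-TZVP//B3LYP-D3(BJ)/def2-SVP in the gas phase and an 11.5 kcal/mol barrier in free energy (low modes after Grimme, 1 M) above the reactant at its lowest located minimum at ωB97M-V/def2-TZVP//B3LYP-D3(BJ)/def2-SVP in the gas phase.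

Next, hold the structures still and change the method. Keeping the structures of the saddle point and of the minima on both sides as B3LYP-D3(BJ)/def2-SVP gave them, the barrier in electronic energy above the reactant at its lowest located minimum in the gas phase is 12.5 kcal/mol at B3LYP-D3(BJ)/def2-SVP, 11.4 kcal/mol at M06-2X/def2-TZVP, 14.4 kcal/mol at ωB97X-D/6-311+G(d,p), 13.0 kcal/mol at ωB97X-D/def2-SVP and 10.9 kcal/mol at ωB97M-V/def2-TZVP. Set against the geometry's own level, going from B3LYP-D3(BJ)/def2-SVP to M06-2X/def2-TZVP//B3LYP-D3(BJ)/def2-SVP, in electronic energy in the gas phase, lowers the barrier, counted from the reactant at its lowest located minimum, by 1.1 kcal/mol. In the same comparison, going from B3LYP-D3(BJ)/def2-SVP to ωB97X-D/6-311+G(d,p)//B3LYP-D3(BJ)/def2-SVP, in electronic energy in the gas phase, raises the barrier, counted from the reactant at its lowest located minimum, by 1.9 kcal/mol. To close this comparison, going from B3LYP-D3(BJ)/def2-SVP to ωB97X-D/def2-SVP//B3LYP-D3(BJ)/def2-SVP, in electronic energy in the gas phase, moves the barrier, counted from the reactant at its lowest located minimum, by 0.5 kcal/mol, which counts as about the same.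

Where does the step lead? The path has a reaction energy of 1.7 kcal/mol in electronic energy between the minima at the two ends of the path at ωB97M-V/def2-TZVP//B3LYP-D3(BJ)/def2-SVP in the gas phase. It also carries a reaction energy of 3.0 kcal/mol in electronic energy between the minima at the two ends of the path at B3LYP-D3(BJ)/def2-SVP in the gas phase. The two sides show a reaction energy of 1.6 kcal/mol in electronic energy between the separate, relaxed molecules of the two sides at ωB97M-V/def2-TZVP//B3LYP-D3(BJ)/def2-SVP in the gas phase. The blind forecast of -1.0 kcal/mol for the reaction energy in electronic energy between the separate, relaxed molecules of the two sides at ωB97M-V/def2-TZVP//B3LYP-D3(BJ)/def2-SVP in the gas phase lies 2.6 kcal/mol under the calculated value.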